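`FC(F)(F)[C:4]#[CH:7].Cl[B:9](Cl)[Cl:3]>>FC(F)(F)/[C:4](=[CH:7]/[B:9](Cl)Cl)[Cl:3]`

`FC(F)(F)c1ccc([C:4]#[CH:7])cc1.Cl[B:9](Cl)[Cl:3]>>FC(F)(F)c1ccc(/[C:4](=[CH:7]/[B:9](Cl)Cl)[Cl:3])cc1`

As drawn, from left to right, either reaction is a haloboration of an alkyne, boron and the halogen adding to one side over four centres.

The trifluoromethyl member and the 4-(trifluoromethyl)phenyl member both start from boron trichloride and a terminal alkyne, and both make and break the same bonds. The alkyne's end carbon, C7, carries one hydrogen, and its inner carbon, C4, carries the group. Boron, B9, attaches to the end carbon: C7-B9 forms. One chlorine, Cl3, moves from boron to the inner carbon: C4-Cl3 forms and B9-Cl3 breaks. That makes two bonds formed and one broken. The C7-C4 triple bond becomes a double bond. The other two chlorines stay on boron, and the hydrogen stays on C7.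

The one thing changed is the group on C4, an atom that gains a bond. In the trifluoromethyl member, that group is a carbon bearing three fluorines, bonded directly to C4. In the 4-(trifluoromethyl)phenyl member, C4 is bonded to a six-membered benzene ring, and the trifluoromethyl group stands further off, on the ring carbon opposite. Each product is an alkene with a boron end: C4 bears Cl3 and the group, while C7 bears its hydrogen and boron with two chlorines. Cl3 and B9 stand on one side of the double bond.

A barrier means, for both members, the height above the separated molecules; one set of geometries, from the gas phase, serves both media; every barrier below is an electronic energy at B3LYP-D3(BJ)/def2-SVP; a gap is called only where it is larger than 1.0 kcal/mol.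

The trifluoromethyl member's barrier stands at 19.8 kcal/mol and the 4-(trifluoromethyl)phenyl member's at 9.2 kcal/mol in the gas phase, a gap of 10.6 kcal/mol with the 4-(trifluoromethyl)phenyl member as the lower.

The trifluoromethyl member comes to a barrier of 18.8 kcal/mol in a conductor-like polarizable continuum model of toluene, the 4-(trifluoromethyl)phenyl member to one of 6.1 kcal/mol; the 4-(trifluoromethyl)phenyl member's is the lower by 12.7 kcal/mol.

The barriers move by -1.0 kcal/mol for the trifluoromethyl member and by -3.1 kcal/mol for the 4-(trifluoromethyl)phenyl member between the gas phase and the conductor-like model of toluene; the gap, the 4-(trifluoromethyl)phenyl member's barrier less the trifluoromethyl member's, goes from -10.6 kcal/mol to -12.7 kcal/mol: a move of 2.1 kcal/mol.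

Over 50 counted pairs, made of 59 reactions of this class, the median size of a barrier's move is 1.9 kcal/mol, that of a gap's move 0.2 kcal/mol; 1.0 kcal/mol or less is the move of eight gaps in ten; where the gap is called in the gas phase, in 34 pairs, the order holds in the conductor-like model of toluene in 32, turns in none and is too close to call in 2; this pair is among those counted.

Should a further pair of this class come up, the gap in the gas phase carries over to the conductor-like model of toluene as it is, within 1.0 kcal/mol in eight cases of ten; against a gap's 0.2 kcal/mol, a barrier's own median move is 1.9 kcal/mol: twice as much or more; these numbers leave aside how near the continuum model comes to the truth.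

Here the gap moves by 2.1 kcal/mol, which is beyond the allowance of 1.0 kcal/mol; the order of the two holds, with the 4-(trifluoromethyl)phenyl member the lower in the gas phase as in the conductor-like model of toluene.

How often such an estimate holds was counted on some computed cases of the class; for further cases it may hold less often.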